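An amino group stands on a reacting carbon in each molecule of `N/[CH:5]=[CH:4]/[CH3:6].C/[N:8]=[CH:2]\N>>C[NH:8][CH:2](N)[CH:5](N)[CH:4]=[CH2:6]`: on C5 in the one and on C2 in the other. What is called its class here: steps of two public data sets, computed anew, whose bonds form, break and change in order between the same elements and in the same pattern as this one's. The enamine `[CH3:6]/[CH:4]=[CH:5]/N` is a chain of three carbons. C5 bears the amino group and one hydrogen; C4 bears one hydrogen and is joined to C5 by the double bond; C6 is a methyl carbon attached to C4, and H6 is one of its three hydrogens. The amidine `C/[N:8]=[CH:2]\N` has its double bond between C2 and N8. C2 bears the amino group and one hydrogen, and N8 bears a methyl group as its one substituent. Neither molecule contains a ring as drawn, and no atom carries a formal charge. Two bonds form and one breaks. C2-C5 forms and joins the two molecules through carbon. C6-H6 breaks and N8-H6 forms, which carries H6 from the methyl carbon C6 to the nitrogen N8. The remaining three bonds change order: C5-C4 drops to a single bond, C6-C4 rises to a double bond, and C2-N8 drops to a single bond. At the saddle point the reacting atoms C2, C5, C4, C6, H6 and N8 form a ring of six atoms. In the product `[CH2:6]=[CH:4][CH:5](N)[CH:2](N)[NH:8]C`, the new carbon-carbon bond links two carbons that each keep an amino group and a hydrogen. N8 is now an amine nitrogen bearing C2, the methyl group and the former H6, and C5 bears a vinyl group whose methylene end is C6. Gas phase, electronic energies, barriers from the separated molecules; the geometries come from B3LYP-D3(BJ)/def2-SVP. The barrier of this step: 41.8 kcal/mol at B3LYP/def2-SVP; 33.8 kcal/mol at B3LYP-D3(BJ)/def2-SVP; the move, -8.0 kcal/mol. In its class, 52 steps computed alike, the same change comes to -6.9 kcal/mol in the median and to between -8.7 kcal/mol and -5.7 kcal/mol in eight of ten: this step lies inside that span. What to allow for on a next step of this class computed alike: 1.8 kcal/mol around the barrier at B3LYP/def2-SVP with the class's median added, as in eight of ten or more of these steps. This step's own sum, 34.9 kcal/mol, misses its barrier at B3LYP-D3(BJ)/def2-SVP by 1.1 kcal/mol: within the allowance; without the median added the miss is 8.0 kcal/mol; this step is itself among the 52 steps counted.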